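Let us start with the one thing that differs between our two cations. The central carbon of the five-carbon chain carries a 4-fluorophenyl group in `C=C[C+](C=C)c1ccc(F)cc1` and a bromine atom in `C=C[C+](Br)C=C`, and the rest of the chain is the same in both.

We write the step for the 4-fluorophenyl member as `Fc1ccc([C+]([CH:8]=[CH2:7])[CH:6]=[CH2:9])cc1>>Fc1ccc(C2=[CH:6][CH2:9][CH2:7][CH+:8]2)cc1`, and for the bromo member as `Br[C+]([CH:8]=[CH2:7])[CH:6]=[CH2:9]>>BrC1=[CH:6][CH2:9][CH2:7][CH+:8]1`. The two methylene ends, C7 and C9, are the atoms that join, and C7-C9 is the new bond. C7-C8 and C6-C9 each drop to a single bond, and the bond from the central carbon to C6 rises to a double bond. The drawn product holds a five-membered ring.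

Where is the change relative to all this? The group stands on the carbon bonded to C6 and C8, two bonds from each methylene end. It sits on neither atom of the new bond, nor on a neighbour of one. Does a change at that distance reach the barrier? Does it reach the new bond at the transition state? Where does each step end?

The setting, unless another is named: electronic energy, ωB97M-V/def2-TZVP//B3LYP-D3(BJ)/def2-SVP, the gas phase, with a barrier measured from the reactant at its lowest located minimum. For the barrier itself, from the 4-fluorophenyl member to the bromo member the barrier in electronic energy above the reactant at its lowest located minimum at ωB97M-V/def2-TZVP//B3LYP-D3(BJ)/def2-SVP in the gas phase goes down by 1.7 kcal/mol, from 12.4 kcal/mol to 10.7 kcal/mol.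

Now we go to the two transition states, with a note for the atoms: charges are IAO charges and bond orders are Wiberg bond orders in the IAO basis, at B3LYP-D3(BJ)/def2-SVP. The new bond is the one to ask about, so how long is it in each member? C7-C9 at the transition state of the 4-fluorophenyl member, 2.11 Å, is shorter than that bond at the transition state of the bromo member, 2.18 Å.

And where on the path does each saddle point stand? The transition state of the 4-fluorophenyl member is central, while the transition state of the bromo member is early.

We look next at the two methylene ends, and there the two members are about the same in the charge on C7 and the charge on C9, all at the transition state.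

Now the far end of the step, the two ring products. The reaction energy in electronic energy between the reactant and the product, each at its lowest located minimum at ωB97M-V/def2-TZVP//B3LYP-D3(BJ)/def2-SVP in the gas phase for the bromo member, -16.9 kcal/mol, is lower than that for the 4-fluorophenyl member, -12.3 kcal/mol.

We can also read the barrier pair from the level of the geometries: the barrier in electronic energy above the reactant at its lowest located minimum at B3LYP-D3(BJ)/def2-SVP in the gas phase for the 4-fluorophenyl member, 14.9 kcal/mol, and that for the bromo member, 14.1 kcal/mol, are about the same.

Back on our main level, does the distance C7-C9 at the transition state go along with the barrier here?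

In this pair the lower barrier in electronic energy above the reactant at its lowest located minimum at ωB97M-V/def2-TZVP//B3LYP-D3(BJ)/def2-SVP in the gas phase goes with the longer C7-C9 distance at the transition state.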